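`[CH2:3]=[N+:2]=[N-:8].c1coc([C:5]#[CH:9])n1>>c1coc([C:5]2=[CH:9][CH2:3][N:2]=[N:8]2)n1`

`CC(=O)[CH:3]=[N+:2]=[N-:8].c1coc([C:5]#[CH:9])n1>>CC(=O)[C@@H:3]1[N:2]=[N:8][C:5](c2ncco2)=[CH:9]1`

Read from left to right, both reactions drawn here are of one class: each is a 1,3-dipolar cycloaddition of a diazo compound to an alkyne.

A single change separates the two structures: C3 of the diazo compound bears two hydrogens in the hydrogen member, and one hydrogen and one acetyl group in the acetyl member. The diazo compound of the hydrogen member is diazomethane, and that of the acetyl member is diazoacetone. In each, C3 is double-bonded to N2, which carries the formal positive charge, and N2 is double-bonded to the terminal N8, which carries the formal negative charge. The partner is the same alkyne in both members: an oxazole ring bears, on the carbon between its oxygen and nitrogen, an ethynyl group whose inner carbon is C5 and whose terminal carbon, with its hydrogen, is C9. Two bonds form in both reactions, C3-C9 and N8-C5, and no bond breaks as drawn. C3-N2 drops to a single bond, and C9-C5 is triple in the alkyne and double in the product. The acetyl group, joined through its carbonyl carbon, stands directly on C3, an atom of the new C3-C9 bond. Each product is a neutral five-membered ring of C3, N2, N8, C5 and C9, with one double bond between N2 and N8 and another between C5 and C9. The oxazole stands on C5, and C3 is the one saturated ring carbon.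

Each structure is the one optimised in the gas phase, and the solvent model is laid on it by a single point; either member's barrier starts from the separated molecules; the numbers compared are electronic energies at B3LYP-D3(BJ)/def2-SVP; two barriers that lie 1.0 kcal/mol or less apart count as too close to call. In the gas phase the barrier is 10.7 kcal/mol for the hydrogen member and 13.2 kcal/mol for the acetyl member: the two lie 2.5 kcal/mol apart, and the hydrogen member has the lower barrier. The barriers in a conductor-like polarizable continuum model of acetonitrile are 9.8 kcal/mol for the hydrogen member and 15.0 kcal/mol for the acetyl member: the hydrogen member has the lower one, by 5.2 kcal/mol. Between the gas phase and the conductor-like model of acetonitrile the two barriers move by -0.9 kcal/mol (the hydrogen member) and +1.8 kcal/mol (the acetyl member); the acetyl member's barrier less the hydrogen member's makes a gap of +2.5 kcal/mol before the change and of +5.2 kcal/mol after, a move of 2.7 kcal/mol. For the 326 pairs counted in this class, which 312 reactions make up, a barrier's move has a median size of 1.5 kcal/mol, a gap's move one of 0.6 kcal/mol, and eight of ten gaps move by no more than 1.4 kcal/mol; 225 of the pairs have a gap that is called in the gas phase: in the conductor-like model of acetonitrile the order is kept in 203 of these, turned round in 1 and too close to call in 21; this pair is among those counted. For a further pair of this class, the gap in the conductor-like model of acetonitrile is estimated as the gap in the gas phase, plus or minus 1.4 kcal/mol in eight cases of ten; a single barrier is another matter: its median move, 1.5 kcal/mol, is at least twice the gap's, 0.6 kcal/mol; these numbers leave aside how near the continuum model comes to the truth. This pair's gap moves by 2.7 kcal/mol, beyond the 1.4 kcal/mol that eight of ten keep; the hydrogen member has the lower barrier in the gas phase and in the conductor-like model of acetonitrile alike: the order holds.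

How often such an estimate holds was counted on some computed cases of the class; for further cases it may hold less often.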